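What is the height of the barrier for this reaction, `C(CCC[C@@]1(C2=CCC[C@]([C@H]2CC[C@H]1C)(C)[CH2:6][C@@H:9]([O:8][C:7](=[O:2])C)c1cocc1)C)(=C)C>>C(=C)(C)CCC[C@@]1(C)[C@@H](CC[C@@H]2[C@@](CCC=C12)(C)/[CH:6]=[CH:9]/c1ccoc1)C.[C:7](=[O:8])(C)[OH:2]`, and how long are the changing bonds at the transition state?

The forecaster's first thought was that the carbonyl oxygen O2 would reach back for H6 on C6, while C9-O8 would break. As drawn, the step is a loss of acetic acid from an acetate.

Let us read the drawing together before going on. O8 links C9 to the acetyl carbon C7, and O2 is the carbonyl oxygen on C7. C9 carries a furan ring, and H6 is one of the hydrogens on the methylene carbon C6, which stands next to a quaternary ring carbon. In the products, O2-H6 forms and both C9-O8 and C6-H6 break. C7-O2 becomes a single bond, O8-C7 becomes a double bond, and C6-C9 becomes double.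

Now back to the forecast. The forecaster reasoned that C9-O8 would stretch early and far. It expected cationic character on C9 and negative charge on the departing carboxylate. To the forecaster, the furan ring should stabilise that positive charge much as an aryl group would. It also expected the ring to conjugate with the forming alkene. Both effects should lower the barrier below that of a simple ethyl ester. They should also push the transition state toward ion-pair character, so the forecaster expected a long C9-O8 distance. The forecaster judged that a secondary benzylic-type substrate should have a barrier below those of simple ethyl esters. It reasoned that an electronic value with no zero-point correction should stay somewhat above the usual activation energies. The forecaster expected H6 between C6 and O2 at the saddle. It reasoned that the carboxylate-like oxygen should be strongly basic and should draw H6 closer to itself than to C6.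

Now let us turn to the calculation. Both energies and geometries were obtained with a neural network potential named OrbMol v2. The potential imitates ωB97M-V in def2-TZVPD. A small network taught on similar steps at the potential's target DFT level corrected the electronic energies. The measure is gas-phase electronic energy, from the path's first minimum.

For this acetate the calculation arrives at an activation barrier of 43.4 kcal/mol. The blind guess of 41.0 kcal/mol for the barrier lies 2.4 kcal/mol under the calculated value. Next comes a reaction energy of 4.6 kcal/mol between the minima at either end, the products lying together as one complex. A single initial conformer lies behind the barrier.

The next question is how far the bonds have changed at the saddle point. The bond orders are Wiberg values, by GFN2-xTB. The saddle point shows a bond order of 0.20 for C9-O8 in the transition structure, a bond order of 0.27 for O2-H6 and a bond order of 0.52 for C6-H6. The two bonds at C7 show a bond order of 1.42 for C7-O2 and a bond order of 1.51 for O8-C7. The same picture has a bond order of 1.35 for C6-C9.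

Lengths come last, and we take them bond by bond. For the carbon-oxygen bond, the calculation pairs C9-O8 at 1.45 Å at the reactant end with a C9-O8 separation of 2.20 Å at the transition state. The guess of 2.25 Å for C9-O8 is 0.05 Å longer than the calculated value. For the carbon-hydrogen bond, the pairing is C6-H6 at 1.09 Å at the reactant end of the path with a C6-H6 separation of 1.25 Å at the transition state. The new bond is O2-H6. The optimised structures set O2-H6 at 0.98 Å in the path's last minimum beside an O2-H6 distance of 1.44 Å at the saddle. The forecast of 1.27 Å for O2-H6 is 0.17 Å shorter than the calculated value. The guess that H6 would lie closer to O2 than to C6 at the saddle did not hold. Zero-point energy is not part of the electronic energies, while a hydrogen moves in this step.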